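`[CuH:1]<-1(<-[CH2:3]=[CH:2]1CSc1nc(c(CC)c([nH]1)=O)C(=O)c1c2c(cccc2)ccc1)(<-[P](C)(C)C)<-[P](C)(C)C`

The organic partner is an alkene with a single substituent, and it sits side-on on copper Cu1 through its inner carbon C2 and its end carbon C3. C2 carries a methylene group, and that group leads through a sulfur atom to a six-membered ring holding nitrogen atoms, a ring carbonyl, an ethyl group and an aryl ketone, whose aryl part is a fused carbon ring system. The step, from start to end, is `[CuH:1]<-1(<-[CH2:3]=[CH:2]1CSc1nc(c(CC)c([nH]1)=O)C(=O)c1c2c(cccc2)ccc1)(<-[P](C)(C)C)<-[P](C)(C)C>>[Cu:1](<-[P](C)(C)C)([CH2:3][CH2:2]CSc1[nH]c(=O)c(CC)c(C(c2cccc3ccccc32)=O)n1)<-[P](C)(C)C`. An arrow shows a ligand atom that lends electrons to the metal, and neighbouring carbons with arrows are held side-on as one unit. The alkene is the only part of the organic partner on the metal at the start; the sulfur, the ring nitrogens and the carbonyl oxygens carry no bond to Cu1. The step is the shift of a hydride from copper to the inner carbon of a bound alkene. The ligands on Cu1 at the start include two trimethylphosphine ligands, beside H1 and the alkene. In the drawing C2-H1 forms while Cu1-H1 and Cu1-C2 break. C3 stays on Cu1 in both forms, first within the side-on hold and then as the sole carbon on copper, while C2-C3 passes from a double bond to a single bond. From the methylene group outward, every bond in the drawing stays as it is. Behind energies and structures stands a neural network potential named OrbMol v2; the potential was trained to reproduce ωB97M-V/def2-TZVPD, and a small network, taught at that level on copper hydride insertions that leave copper on the inner carbon and on like steps at other metals, but on none that leave copper on the end carbon, corrected both geometries and energies. The drawing leaves several matters open. Which way round does the hydride add to the alkene? The direction of addition was fixed by the drawing and not found by the calculation, and the direction that puts Cu1 on C2 is not part of this account. Does another group of the molecule compete for the hydride? Whether the hydride would take another group of the molecule first was not examined. Which spin state does the complex hold? All three points were calculated with paired spins, as a singlet. What of the steps on either side of this one? Just this step of the cycle was calculated. The shape at the three points comes next, beginning with the hydride. At the start Cu1-H1 is 1.60 Å, at the saddle point 1.62 Å, and C2-H1 is 1.67 Å in the transition state. The alkene and its hold on the metal follow. Cu1-C2 goes from 2.21 Å at the start to 2.13 Å in the transition structure. C2-C3 is 1.36 Å at the start and 1.42 Å at the saddle. At the end Cu1 is bonded to C3, the former H1 is bonded to C2, and the phosphorus ligands remain on Cu1. No bond lengths are quoted for the end, as too few were checked. The energies complete the walk. Counting starts at the starting form, in gas-phase electronic energy. The step passes over an 8.3 kcal/mol barrier. A single initial conformer lies behind the barrier. The step ends 18.4 kcal/mol below its start. Zero-point energy is left out of the electronic energies, while a hydrogen moves in this step.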